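I begin with the drawing: `[CH:4]#[N+:8][CH2-:7].COC(=O)CC[C:2]#[CH:9]>>COC(=O)CC[C:2]1=[CH:9][CH2:7][N:8]=[CH:4]1`. C2 carries a chain of two methylene groups that ends in an ester group. C9 carries one hydrogen and nothing else. C4 also carries one hydrogen, and it is joined to N8. N8 bears the positive charge and links on to C7, a methylene end with the negative charge. Two bonds form: C4-C2 and C7-C9. C2-C9 and C4-N8 are each drawn as a triple bond on the left and as a double bond on the right. The new ring has five atoms.

The step drawn here, read from left to right, is a 1,3-dipolar cycloaddition of a nitrile ylide to an alkyne.

What should this cost? The forecaster judged the dipole to be among the most reactive ones. It reasoned that its frontier orbitals should lie high. The forecaster thought the alkyne essentially unactivated. It argued that two saturated carbons would keep the ester group from conjugating with the triple bond. One would expect a low barrier from that. For the reaction energy, the forecaster expected a strongly negative value. It reasoned that two pi bonds should be traded for two new bonds. It expected the charge separation of the ylide to be quenched.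

Now I turn to the calculation. The level is ωB97M-V/def2-TZVP//B3LYP-D3(BJ)/def2-SVP in the gas phase and the energies are given in electronic energy, unless something else is named; a barrier is counted from the separated molecules. I begin with the bare saddle point, and the calculation gives a barrier of 9.2 kcal/mol in electronic energy above the separated molecules at ωB97M-V/def2-TZVP//B3LYP-D3(BJ)/def2-SVP in the gas phase. The blind forecast of 8.0 kcal/mol for the barrier in electronic energy above the separated molecules at ωB97M-V/def2-TZVP//B3LYP-D3(BJ)/def2-SVP in the gas phase came out 1.2 kcal/mol too low, which counts as a hit.

Next I move through the kinds of energy. Zero-point energy is the vibrational energy that a molecule keeps even at absolute zero. With that term included, I have a barrier of 10.7 kcal/mol in electronic energy with zero-point energy above the separated molecules at ωB97M-V/def2-TZVP//B3LYP-D3(BJ)/def2-SVP in the gas phase. Enthalpy comes next, with a barrier of 10.0 kcal/mol in enthalpy above the separated molecules at ωB97M-V/def2-TZVP//B3LYP-D3(BJ)/def2-SVP in the gas phase. Then I take free energy and read a barrier of 22.8 kcal/mol in free energy (harmonic, 1 atm) above the separated molecules at ωB97M-V/def2-TZVP//B3LYP-D3(BJ)/def2-SVP in the gas phase. I change the treatment of the low modes and arrive at a barrier of 23.1 kcal/mol in free energy (low modes after Grimme, 1 atm) above the separated molecules at ωB97M-V/def2-TZVP//B3LYP-D3(BJ)/def2-SVP in the gas phase. I go back to the harmonic modes, change the standard state and reach a barrier of 20.9 kcal/mol in free energy (harmonic, 1 M) above the separated molecules at ωB97M-V/def2-TZVP//B3LYP-D3(BJ)/def2-SVP in the gas phase. With both changes in place, I have a barrier of 21.2 kcal/mol in free energy (low modes after Grimme, 1 M) above the separated molecules at ωB97M-V/def2-TZVP//B3LYP-D3(BJ)/def2-SVP in the gas phase.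

Now I keep the geometries and change the level. The barrier in electronic energy above the separated molecules in the gas phase, always with the saddle point and the minima on both sides as optimised at B3LYP-D3(BJ)/def2-SVP, comes to 6.3 kcal/mol at B3LYP-D3(BJ)/def2-SVP, 4.8 kcal/mol at B3LYP-D3(BJ)/6-31G(d), 7.0 kcal/mol at M06-2X/6-31G(d), 5.8 kcal/mol at PBE0-D3(BJ)/def2-SVP and 9.2 kcal/mol at ωB97M-V/def2-TZVP. I go through the shifts one at a time. Set against B3LYP-D3(BJ)/def2-SVP, B3LYP-D3(BJ)/6-31G(d)//B3LYP-D3(BJ)/def2-SVP lowers the barrier, counted from the separated molecules, by 1.5 kcal/mol, both in electronic energy in the gas phase. On to the next one: set against B3LYP-D3(BJ)/def2-SVP, M06-2X/6-31G(d)//B3LYP-D3(BJ)/def2-SVP moves the barrier, counted from the separated molecules, by 0.7 kcal/mol, which counts as about the same, both in electronic energy in the gas phase. And the last one: set against B3LYP-D3(BJ)/def2-SVP, PBE0-D3(BJ)/def2-SVP//B3LYP-D3(BJ)/def2-SVP moves the barrier, counted from the separated molecules, by 0.5 kcal/mol, which counts as about the same, both in electronic energy in the gas phase.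

Where does the step lead? The path ends with a -90.3 kcal/mol reaction energy in electronic energy between the minima at the two ends of the path at ωB97M-V/def2-TZVP//B3LYP-D3(BJ)/def2-SVP in the gas phase. I also note a -85.9 kcal/mol reaction energy in electronic energy between the minima at the two ends of the path at B3LYP-D3(BJ)/def2-SVP in the gas phase. I write down a -94.8 kcal/mol reaction energy in electronic energy between the separate, relaxed molecules of the two sides at ωB97M-V/def2-TZVP//B3LYP-D3(BJ)/def2-SVP in the gas phase. On the energy of the whole reaction, the blind forecast of -66.0 kcal/mol for the reaction energy in electronic energy between the separate, relaxed molecules of the two sides at ωB97M-V/def2-TZVP//B3LYP-D3(BJ)/def2-SVP in the gas phase came out 28.8 kcal/mol too high.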